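Read `CCc1cccc([C:1]#[N+:4][S-:2])c1.Cl[C:5]#[CH:8]>>CCc1cccc(-[c:1]2[n:4][s:2][cH:8][c:5]2Cl)c1` for the bonds to be made and broken: two bonds form, C1-C5 and S2-C8, and no bond breaks outright. As drawn, from left to right, this step is a 1,3-dipolar cycloaddition of a nitrile sulfide to an alkyne. The nitrile sulfide `CCc1cccc([C:1]#[N+:4][S-:2])c1` holds a chain of three atoms, C1, N4 and S2. C1 is triple-bonded to N4, N4 carries a formal positive charge, and S2, bonded to N4 alone, carries a formal negative charge. C1 also bears a benzene ring, and that ring has an ethyl group meta to C1. The alkyne `[CH:8]#[C:5]Cl` has the triple bond C5-C8: C5 bears the chlorine and C8 bears one hydrogen. C1 bonds to the chlorine-bearing end, C5, and S2 bonds to the hydrogen-bearing end, C8. The product `CCc1cccc(-[c:1]2[n:4][s:2][cH:8][c:5]2Cl)c1` holds a five-membered ring. Going round it, C1 is bonded to N4, N4 to S2, S2 to C8, C8 to C5 and C5 back to C1. In that ring C1-N4 and C5-C8 are ring bonds in place of triple bonds, and the product carries no formal charges. The level is B3LYP-D3(BJ)/def2-SVP throughout, and the kind of energy is electronic; a barrier is counted from the separated molecules; the geometries are those optimised in the gas phase, and a solvent model enters by single-point energies on them. In the gas phase this step's barrier is 8.0 kcal/mol; in a conductor-like polarizable continuum model of toluene it is 9.2 kcal/mol; the shift with the change of medium is +1.2 kcal/mol. Looking at all 413 counted steps of this class, this change of medium moves the barrier by +1.3 kcal/mol in the median; +1.0 kcal/mol to +2.0 kcal/mol covers eight of ten steps; this step belongs to those counted and lies within that span. As for a further step of this class, the barrier in the gas phase plus 1.3 kcal/mol serves as the estimate of the one in the conductor-like model of toluene; the margin that goes with the estimate is 0.7 kcal/mol (so far does the span reach from its median); the margin speaks of the shift alone and leaves open whether the continuum model is right; more than half of the median shift is margin here (0.7 kcal/mol of 1.3 kcal/mol): the direction carries to a further step, the size much less so. Taking this step as the case, 8.0 kcal/mol plus 1.3 kcal/mol is 9.3 kcal/mol; computed in the conductor-like model of toluene, the barrier is 9.2 kcal/mol, a distance of 0.1 kcal/mol, inside the margin; with nothing added the gap would be 1.2 kcal/mol.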